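A: I have a nitrone and an alkene here: how do I follow them along the path to the ring, and how high is the barrier on the way?

B: Let us take it slowly and start at the reactant end of the path, with the two partners exactly as drawn. One partner is `CC/[CH:1]=[N+:2](/C)[O-:3]`. C1 carries an ethyl group and a double bond to N2; N2 carries a methyl group and a formal positive charge, and O3, bonded to N2, carries a formal negative charge. The other partner is `C/[CH:8]=[CH:6]\C(F)(F)F`. Here C8 carries a methyl group, C6 carries the trifluoromethyl group, and a double bond joins C8 and C6. The full reaction, with the same labels on both sides, is `CC/[CH:1]=[N+:2](/C)[O-:3].C/[CH:8]=[CH:6]\C(F)(F)F>>CC[C@H:1]1[N:2](C)[O:3][C@@H:6](C(F)(F)F)[C@H:8]1C`. The step drawn here, read from left to right, is a 1,3-dipolar cycloaddition of a nitrone to an alkene.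

Now read the bonds off the drawing. Two bonds form: C1-C8 joins carbon to carbon, and O3-C6 joins oxygen to carbon. C1 is already joined to N2, N2 to O3, and C8 to C6, so a ring of five atoms closes in the drawn product: C1, N2, O3, C6, C8. C1-N2 drops to a single bond and C8-C6 drops to a single bond. N2-O3 is drawn single on both sides of the arrow. The formal charges on N2 and O3 are absent from the product as drawn. The transition state of this path is exo, and its reacting atoms form a ring of five atoms.

With the bonds named, we can walk along the path. Two conventions come in here. The level is B3LYP-D3(BJ)/def2-SVP in the gas phase, the energies are given in electronic energy and a barrier is counted from the complex of the two partners, unless something else is named. By bond order is meant the Wiberg bond order in the IAO basis, by charge the IAO charge. As for the path itself, along the path the bonds change in one stage.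

Keep your eyes on C1 and C8, and on O3 and C6, the atoms of the two new bonds: at 24% of the stretch of the path in which the bonds change, the electronic energy at B3LYP-D3(BJ)/def2-SVP in the gas phase is 10.2 kcal/mol above the complex of the two partners, with C1-C8 at 2.50 Å (bond order 0.14), O3-C6 at 2.36 Å (0.13).

Where does the transition state lie? The transition state comes at 49% of the stretch of the path in which the bonds change. How high is the barrier there? In the calculation, the climb comes out as a 15.2 kcal/mol barrier at B3LYP-D3(BJ)/def2-SVP in the gas phase, in electronic energy, above the complex of the two partners. Right beside it stands a 19.2 kcal/mol barrier at ωB97M-V/def2-TZVP//B3LYP-D3(BJ)/def2-SVP in the gas phase, in electronic energy, above the complex of the two partners. How far have the two forming bonds come at the transition state? The two forming bonds have made 39% of their change in bond order at the transition state, on average: by that measure (under 40% early, over 60% late) it is early; where it lies on the way, in per cent of the stretch, is another measure.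

Now look again at the same four atoms, C1, C8, O3 and C6: at 75% of the stretch of the path in which the bonds change, the electronic energy at B3LYP-D3(BJ)/def2-SVP in the gas phase is 5.3 kcal/mol above the complex of the two partners, with C1-C8 at 1.81 Å (bond order 0.79), O3-C6 at 1.88 Å (0.65). Note that the point at 75% of that stretch is not the path's end: its energy stands 27.1 kcal/mol above the minimum at the product end of the path. The calculation gives a reaction energy of -21.8 kcal/mol at B3LYP-D3(BJ)/def2-SVP in the gas phase, in electronic energy, between the minima at the two ends of the path.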